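The reaction as drawn, with its reacting atoms labelled, is `CO[C:7](C)=[CH2:4].FC(F)(F)[C:5](=[O:1])[O:2][OH:3]>>CO[C@@:7]1(C)[CH2:4][O:3]1.FC(F)(F)[C:5]([OH:1])=[O:2]`. In the left-hand partner, C7 carries a methoxy group and a methyl group besides its double bond, and the other end of that double bond is C4, a methylene end. The methoxy oxygen is bonded directly to C7, and C4 bears hydrogens alone. In the right-hand partner, C5 is a carbonyl carbon: it carries the trifluoromethyl group, a double bond to O1 and a single bond to O2. O2 is joined to O3, and O3 carries H3.

Which atom passes from the right-hand partner to the left-hand one? The two sides of the arrow answer this: it is O3. C4-O3 and C7-O3 are new bonds, O3-O2 breaks, and C4-C7 drops to a single bond.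

What does the product of that transfer look like? C4, C7 and O3 make up a three-membered ring, and the methoxy and methyl groups both stay on C7. Four different neighbours now surround C7, and the product is drawn with one configuration at that carbon.

What becomes of H3? O3-H3 breaks and H3-O1 forms. The hydrogen ends on the oxygen that was the carbonyl oxygen of the right-hand partner.

What remains at C5? C5-O1 drops to a single bond, and O2-C5 rises to a double bond. The trifluoromethyl group stays on C5, and the second product is a carboxylic acid.

How many bonds are involved? Three bonds form and two break, while three others change their order. The drawing puts all of this in the same step.

No structure was relaxed in a solvent: each number there rests on single points at the gas-phase geometries and is set against the gas phase; energies are electronic, at B3LYP-D3(BJ)/def2-SVP, the barrier counted from the complex of the two partners; 0.5 kcal/mol or less counts as about the same. The calculation gives this step a barrier of 10.0 kcal/mol in the gas phase. For acetonitrile, the conductor-like model lowers the barrier by 3.4 kcal/mol; SMD lowers it by 3.2 kcal/mol. For toluene, the conductor-like model lowers the barrier by 1.8 kcal/mol; SMD lowers it by 1.7 kcal/mol. Acetonitrile leaves the barrier 1.6 kcal/mol below where toluene leaves it, both in the conductor-like model.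

Charges are IAO charges. The named atoms are C4 and C7 of the double bond, C5, O1, O2 and O3 of the right-hand partner, and H3; at them C4-O3, C7-O3 and H3-O1 form, O3-H3 and O3-O2 break, C4-C7 and C5-O1 drop to single bonds, and O2-C5 rises to a double bond. Signs aside, the named atoms bear 0.19 e more charge at the transition state than at the reactant end of the path. Take 100 steps computed alike whose named atoms bear over 0.10 e more charge, signs aside, at the transition state: acetonitrile in the conductor-like model lowers the barrier in 62 of them, leaves it about the same in 21 and raises it in 17; this step is among the 62 with the lower barrier; in SMD acetonitrile lowers this step's barrier.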